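Notes to self on the four-centre exchange between `CC(N)=O` and `[H]/N=C/NO`, which gives `[H]/N=C/OC(C)(N)NO`. With labels the whole thing is `C[C:4](N)=[O:1].[H]/N=[CH:2]/[NH:7]O>>[H]/N=[CH:2]/[O:1][C:4](C)(N)[NH:7]O`.

Start with what sits where. C4 is the carbonyl carbon of the first partner; it carries a methyl group, an amino group and the doubly bonded O1. In the second partner C2 bears one hydrogen, is doubly bonded to an imine nitrogen and singly bonded to N7. N7 itself carries one hydrogen and a hydroxyl group. In the product C4 is a saturated carbon with four substituents: methyl, amino, O1 and N7. C2 keeps its imine nitrogen and is now attached to O1.

The bookkeeping on the bonds goes like this. C4-N7 forms. O1-C2 forms. N7-C2 breaks. C4-O1 drops to a single bond. The four atoms C4, O1, C2 and N7 make up the ring of four atoms at the transition state.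

Now the view from the structures alone. The forecaster reasoned that N7 was the best nucleophile present, probably mistakenly, since in an amidine the imine nitrogen is normally the better one. It reasoned that C4 was a weak electrophile and that the motion should therefore open with N7 going to C4 while O1 took up negative charge. The forecaster argued that O1 could attack C2 only once it had become alkoxide-like, and it thought that N7 would let go of C2 only in that second phase. The path should thus run in two stages through a single transition state. The forecaster judged the product a poor trade for the two starting molecules, so the transition state was expected to sit late. For the height, the forecaster thought that a four-membered ring without acid or base help should be costly.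

Conventions, once, to fix them for everything below: the level is B3LYP-D3(BJ)/def2-SVP in the gas phase and the energies are given in electronic energy, unless something else is named; a barrier is counted from the complex of the two partners. Also, bond orders are Wiberg bond orders in the IAO basis and charges are IAO charges.

Walking the path from the reactant end, the thing to look at is where the two new contacts stand and what the old carbon-nitrogen link is like. 1% into the stretch of the path in which the bonds change, the electronic energy at B3LYP-D3(BJ)/def2-SVP in the gas phase stands at 23.6 kcal/mol above the complex of the two partners; C4-N7 is 2.38 Å long (bond order 0.04), O1-C2 is 2.37 Å long (0.03), N7-C2 is 1.40 Å long (1.10).

Next question: how do the individual bonds pace themselves? In the calculation C4-N7 reaches half of its change at 37% of the stretch of the path in which the bonds change. Then O1-C2 reaches half of its change at 52% of that stretch, and N7-C2 reaches half of its change at 57% of that stretch. On the sequence, the blind forecast that C4-N7 would change before N7-C2 along the path holds: along the path N7-C2 lags behind C4-N7. The forecast that the path would run in two stages does not hold: along the path the bonds change in one stage.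

Where is the top? The computed profile says that the transition state lies at 55% of the stretch of the path in which the bonds change. There, at the transition state, N7-C2 is less advanced than C4-N7. Regarding its position, the blind forecast that the transition state would be late does not hold: judged by how far the bond changes have come, the transition state is central.

How high is it? The path's own level yields a barrier of 70.4 kcal/mol in electronic energy above the complex of the two partners at B3LYP-D3(BJ)/def2-SVP in the gas phase. A single-point refinement on the same geometry gives a barrier of 64.5 kcal/mol in electronic energy above the complex of the two partners at ωB97M-V/def2-TZVP//B3LYP-D3(BJ)/def2-SVP in the gas phase. For the height, the blind forecast of 45.0 kcal/mol for the barrier in electronic energy above the complex of the two partners at B3LYP-D3(BJ)/def2-SVP in the gas phase was 25.4 kcal/mol too low.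

Finally the product end of the stretch, same three distances to check as at the start. 100% into the stretch of the path in which the bonds change, the electronic energy at B3LYP-D3(BJ)/def2-SVP in the gas phase stands at 38.5 kcal/mol above the complex of the two partners; C4-N7 is 1.49 Å long (bond order 0.93), O1-C2 is 1.37 Å long (1.00), N7-C2 is 2.34 Å long (0.04).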